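`CC(C)(C)[S:5][O:3][CH2:4][C:7]#[C:9]CC#N`

Two bonds to deal with, C9-S5 to make and C4-O3 to break, in `CC(C)(C)[S:5][O:3][CH2:4][C:7]#[C:9]CC#N>>CC(C)(C)[S@:5](=[O:3])[C:9](CC#N)=[C:7]=[CH2:4]`. The step drawn here, read from left to right, is a [2,3]-sigmatropic rearrangement of a propargylic sulfenate to an allenyl sulfoxide. The reactant `CC(C)(C)[S:5][O:3][CH2:4][C:7]#[C:9]CC#N` is an open chain. Its sulfur S5 carries a tert-butyl group and a single bond to O3, and O3 is bonded to the methylene carbon C4. C4 is attached to C7, one end of the triple bond C9-C7. The other end, C9, carries a methylene group bearing the cyano group. At the saddle point the reacting atoms form a ring of five atoms: S5, O3, C4, C7 and C9. As drawn, C7-C4 rises to a double bond, C9-C7 drops to a double bond, and O3-S5 rises to a double bond. In the product `[CH2:4]=[C:7]=[C:9](CC#N)[S@@:5](=[O:3])C(C)(C)C`, an allene runs through C9, C7 and C4, with C4 as its terminal methylene, and C9 now bears S5 and the cyanomethyl arm. S5 is now a stereocentre, with O3 as its sulfinyl oxygen. Counted from the reactant at its lowest located minimum: electronic energies, gas phase, geometries from B3LYP-D3(BJ)/def2-SVP throughout. 19.2 kcal/mol at B3LYP-D3(BJ)/def2-SVP, 18.6 kcal/mol at ωB97M-V/def2-TZVP: this step's barrier moves by -0.6 kcal/mol between the two. The 138 steps of its class computed alike show +1.5 kcal/mol in the median for that change, eight of ten between -0.5 kcal/mol and +4.0 kcal/mol: this step lies under the lower end of that span. The class moves by +1.5 kcal/mol in the median, by less than its allowance; on a single step the median may help or not; what carries over to a next step computed alike is the barrier at B3LYP-D3(BJ)/def2-SVP plus the class's median, with an allowance of 2.5 kcal/mol, as an estimate of the barrier at ωB97M-V/def2-TZVP: it held in eight of ten or more of these steps. By themselves this step's two barriers differ by 0.6 kcal/mol; the median puts the sum at 20.7 kcal/mol, a distance of 2.1 kcal/mol: within the allowance; on this step the median added makes the miss larger, not smaller; the allowance is the greater distance from the median to an end of the span, so a step past the end nearer the median may still lie within it. The 138 steps counted include this step.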